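Which of the four ways of adding this aldehyde across the methylated five-membered ring has the lowest barrier, and what tells them apart?

Let us start with the drawings. The ring is `C[C:1]1=[CH:8]C[CH:3]=[CH:2]1`. Its methyl group stands on C1, which is double-bonded to C8, while C2 and C3 share the other double bond. The remaining ring atom is a methylene group joining C8 to C3. C8 and C3 are the two ends of the diene: C8 is the neighbour of the methyl-bearing C1, and C3 is the neighbour of C2, which carries only hydrogen. The second molecule is `FC[CH:7]=[O:5]`, with its carbonyl group made of C7 and O5 and a fluoromethyl group on C7.

Now the fork. Each end of the diene must take one of the two carbonyl atoms. In the para paths C3-C7 and C8-O5 form, as the endo para path draws it: `C[C:1]1=[CH:8]C[CH:3]=[CH:2]1.FC[CH:7]=[O:5]>>C[C:1]1=[CH:2][C@H:3]2C[C@@H:8]1[O:5][C@H:7]2CF`. In the meta paths C8-C7 and C3-O5 form, as the exo meta path draws it: `C[C:1]1=[CH:8]C[CH:3]=[CH:2]1.FC[CH:7]=[O:5]>>C[C:1]1=[CH:2][C@@H:3]2C[C@H:8]1[C@@H:7](CF)[O:5]2`. Each pairing comes as an endo and an exo path, four paths in all. In every one of them the reacting atoms form a ring of six atoms. C1-C2 rises to a double bond, while C1-C8, C2-C3 and C7-O5 each drop to a single bond.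

What might one expect from the structures alone? The forecaster reasoned that the methyl group on C1 would enlarge the density of the highest occupied orbital on C8. The forecaster reasoned that the fluoromethyl group would sharpen the polarization of the carbonyl, with C7 as the electron-poor end. The forecaster thought that pairing C8 with C7 would count for the most, and that both meta paths would lie below both para paths. The forecaster reasoned that the polar carbon-fluorine bond would give the endo geometry an electrostatic attraction, and that endo would lie below exo in each pair. The forecaster judged that the barriers would rise in the order endo meta, exo meta, endo para, exo para.

Unless the sentence names something else, read every energy as electronic energy at ωB97M-V/def2-TZVP on geometries from B3LYP-D3(BJ)/def2-SVP in the gas phase and every barrier as measured from the separated molecules. The blind forecast that the barriers would rise in the order the endo meta path, the exo meta path, the endo para path and the exo para path holds as far as the calculation tells them apart: in rising order of the barrier in electronic energy above the separated molecules at ωB97M-V/def2-TZVP//B3LYP-D3(BJ)/def2-SVP in the gas phase: the endo meta path, 14.6 kcal/mol; the exo meta path, 16.3 kcal/mol, and the endo para path, 16.8 kcal/mol, about the same; the exo para path, 18.3 kcal/mol.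

Take the meta pair next. The endo meta path is favoured over the exo meta path, of the paths computed, and the barrier in electronic energy above the separated molecules at ωB97M-V/def2-TZVP//B3LYP-D3(BJ)/def2-SVP in the gas phase of the endo meta path lies 1.7 kcal/mol below that of the exo meta path. Set beside the endo para path, the barrier in electronic energy above the separated molecules at ωB97M-V/def2-TZVP//B3LYP-D3(BJ)/def2-SVP in the gas phase of the endo meta path lies 2.2 kcal/mol below that of the endo para path. And for the exo para path, the barrier in electronic energy above the separated molecules at ωB97M-V/def2-TZVP//B3LYP-D3(BJ)/def2-SVP in the gas phase of the endo meta path lies 3.7 kcal/mol below that of the exo para path.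

What do the transition states themselves look like? The charges are IAO charges and the bond orders are of Wiberg's kind, in the IAO basis, at B3LYP-D3(BJ)/def2-SVP. The transition state is central in all four paths. Look at the forming bonds: on average the two forming bonds stand at 43% of their change in bond order at the transition state of the endo para path, and on average the two forming bonds stand at 43% of their change in bond order at the transition state of the exo meta path. Next, on average the two forming bonds stand at 43% of their change in bond order at the transition state of the endo meta path, and on average the two forming bonds stand at 43% of their change in bond order at the transition state of the exo para path.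

How evenly do the two new bonds advance? At these saddle points one finds a synchronicity of 0.79 at the transition state of the endo para path and a synchronicity of 0.71 at the transition state of the exo meta path. The remaining two paths show a synchronicity of 0.75 at the transition state of the endo meta path and a synchronicity of 0.76 at the transition state of the exo para path. Bond by bond, C8-C7 is further along than C3-O5 at the transition state of the exo meta path, and at the transition state of the endo meta path, C3-O5 is less advanced than C8-C7. C3-C7 is further along than C8-O5 at the transition state of the exo para path.

Now the charges on the two endo paths. The diene terminus meeting C7 appears as C3 with a charge of -0.13 e at the transition state of the endo para path and as C8 with a charge of -0.15 e at the transition state of the endo meta path. The terminus meeting O5 appears as C8 with a charge of -0.01 e at the transition state of the endo para path and as C3 with a charge of 0.00 e at the transition state of the endo meta path.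

Past the transition states lie the products. The endo para product, `CC1=C[C@H]2C[C@@H]1O[C@H]2CF`, comes with a reaction energy on the endo para path of -15.6 kcal/mol in electronic energy between the separate, relaxed molecules of the two sides at ωB97M-V/def2-TZVP//B3LYP-D3(BJ)/def2-SVP in the gas phase. The exo meta product, `CC1=C[C@@H]2C[C@H]1[C@@H](CF)O2`, comes with a reaction energy on the exo meta path of -15.1 kcal/mol in electronic energy between the separate, relaxed molecules of the two sides at ωB97M-V/def2-TZVP//B3LYP-D3(BJ)/def2-SVP in the gas phase. The endo meta product, `CC1=C[C@@H]2C[C@H]1[C@H](CF)O2`, comes with a reaction energy on the endo meta path of -16.3 kcal/mol in electronic energy between the separate, relaxed molecules of the two sides at ωB97M-V/def2-TZVP//B3LYP-D3(BJ)/def2-SVP in the gas phase. The exo para product, `CC1=C[C@@H]2C[C@H]1O[C@H]2CF`, comes with a reaction energy on the exo para path of -14.9 kcal/mol in electronic energy between the separate, relaxed molecules of the two sides at ωB97M-V/def2-TZVP//B3LYP-D3(BJ)/def2-SVP in the gas phase.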